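`Cl/[CH:3]=[CH:4]/[CH:8]=[CH2:2].O=C1C=CC(=O)[CH:9]=[C:5]1F`

The one change between the two structures sits on C5 of the ring dione: the fluoro member has fluorine there, `O=C1C=CC(=O)C(F)=C1`, and the chloro member has chlorine, `O=C1C=CC(=O)C(Cl)=C1`. Everything else is shared, down to the diene, `C=C/C=C/Cl`. In the labelled step, `Cl/[CH:3]=[CH:4]/[CH:8]=[CH2:2].O=C1C=CC(=O)[CH:9]=[C:5]1F>>O=C1C=CC(=O)[C@@H:9]2[CH2:2][CH:8]=[CH:4][C@@H:3](Cl)[C@:5]12F`, two bonds form, C2-C9 and C3-C5. C5 gains a bond, so the changed group stands directly on a reacting atom.

A careful reader wants three things settled before any talk of an effect. Does the swap of one halogen for the other touch the barrier at all, and in which direction? Does it act on C3-C5, the bond at the changed carbon, or does C2-C9 at the other end of the ring double bond respond as well? And does the end of the step differ?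

A barrier needs a convention before it means anything: what follows is electronic energy at ωB97M-V/def2-TZVP on geometries from B3LYP-D3(BJ)/def2-SVP in the gas phase wherever nothing else is named, with each barrier counted from the separated molecules. The members are compared by their exo transition states, and the endo ones are left out. Now the swap itself: going from the chloro member to the fluoro member raises the barrier in electronic energy above the separated molecules at ωB97M-V/def2-TZVP//B3LYP-D3(BJ)/def2-SVP in the gas phase by 1.3 kcal/mol, from 17.3 kcal/mol to 18.6 kcal/mol.

An energy gap leaves the structures at the saddle point open, and they come next. The bond to ask about at the start is C3-C5, closing on the carbon that bears the halogen. How long is it in each member? In the optimised structures, C3-C5 at the transition state of the chloro member, 2.55 Å, is longer than that bond at the transition state of the fluoro member, 2.41 Å. What then of C2-C9, where neither atom bears a halogen? At that bond, C2-C9 at the transition state of the chloro member, 2.01 Å, is shorter than that bond at the transition state of the fluoro member, 2.09 Å. Each saddle point also has its own pair of distances to compare. C2-C9 at the transition state of the chloro member, 2.01 Å, is shorter than C3-C5, 2.55 Å, while C3-C5 at the transition state of the fluoro member, 2.41 Å, is longer than C2-C9, 2.09 Å.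

Distance is one yardstick; the change in bond order is another, and it needs a definition: by bond order is meant the Wiberg bond order in the IAO basis, at B3LYP-D3(BJ)/def2-SVP. Over both forming bonds, how far has the change gone in each member? The mean share of their change in bond order that the two forming bonds have made at the transition state of the chloro member, 36%, and that at the transition state of the fluoro member, 36%, are about the same. Which bond has come further in the chloro member? At the transition state of the chloro member, C3-C5 is less advanced than C2-C9. How evenly do the two bonds change? The synchronicity at the transition state of the fluoro member, 0.76, is larger than that at the transition state of the chloro member, 0.64. Where does the saddle point lie on the path? The transition state is early in both members.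

And at the end of the step, with both products formed? The reaction energy in electronic energy between the separate, relaxed molecules of the two sides at ωB97M-V/def2-TZVP//B3LYP-D3(BJ)/def2-SVP in the gas phase for the chloro member, -43.1 kcal/mol, and that for the fluoro member, -43.7 kcal/mol, are about the same. One check on the energies remains: does the level of the geometries give the same sign for the gap? The barrier in electronic energy above the separated molecules at B3LYP-D3(BJ)/def2-SVP in the gas phase for the chloro member, 10.1 kcal/mol, is lower than that for the fluoro member, 11.8 kcal/mol.

Does the barrier go along with the C2-C9 distance at the transition state in this pair?

In this pair the lower barrier in electronic energy above the separated molecules at ωB97M-V/def2-TZVP//B3LYP-D3(BJ)/def2-SVP in the gas phase goes with the shorter C2-C9 distance at the transition state.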